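Looking at the two structures on the board, the forecaster thought of a ring closure in a single event, with no stop on the way. Let us write down what we have. Partner A is `[CH2-:4]/[N+:1](C)=[CH:6]\C#N`, which bears N1, C4 and C6, and partner B is `C[C:2]#[C:9]CO`, which bears C2 and C9. In partner A the nitrogen N1 carries a methyl group and sits between two carbons: C4, a bare methylene end drawn with the negative charge, and C6, which bears the cyano group. In partner B the triple bond joins C2, which bears a methyl group, and C9, which bears the hydroxymethyl group. The bonds C4-C2 and C6-C9 form, and the product `CC1=C(CO)[C@H](C#N)N(C)C1` is a five-membered ring.

Now the reasoning from the structures alone. The forecaster reasoned that the cyano group would steady the C6 end of partner A, and that C4 would be the more nucleophilic end. It thought that the methyl and hydroxymethyl groups would polarise the triple bond very little, so that partner B would give the reaction no electronic help. A reactive partner A meeting an unhelpful partner B should give a barrier of middling height, in the forecaster's view. For the geometry, the forecaster expected C4-C2 to be the shorter of the two forming bonds at the saddle point and C6-C9 the longer one. It reasoned that the difference should stay small because the alkyne was thought to be unpolarised. Finally, the forecaster argued that a step making two new single bonds should release a great deal of energy, and that the saddle point should therefore lie on the reactant side with both contacts still long.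

We turn to the optimised saddle point and take the geometry one bond at a time. On the cyano side of the ring, the computed structure has C6-C9 at 2.53 Å at the transition state. For that contact, the forecast of 2.45 Å for C6-C9 came out 0.08 Å too short, which counts as a hit. On the methylene side we find C4-C2 at 2.31 Å. The forecast of 2.22 Å for C4-C2 came out 0.09 Å too short, which counts as a hit.

Next we ask how much bonding these distances carry. A word on definitions: by bond order is meant the Wiberg bond order in the IAO basis, by charge the IAO charge, at B3LYP-D3(BJ)/def2-SVP. With that settled, C6-C9 has covered 19% of the way to its product bond order at the transition state, and C4-C2 has covered 26% of the way to its product bond order. Within partner B, the triple bond shows a C9-C2 bond order of 2.51. As to where the saddle point lies along the path, the blind forecast that the transition state would be early holds: the transition state is early.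

That leaves the energies, and we need a convention before we write any on the board: barriers are counted from the complex of the two partners; unless something else is named they are given in electronic energy, in the gas phase, at ωB97M-V/def2-TZVP//B3LYP-D3(BJ)/def2-SVP. Between its two end points the path has a reaction energy of -69.9 kcal/mol in electronic energy between the minima at the two ends of the path at ωB97M-V/def2-TZVP//B3LYP-D3(BJ)/def2-SVP in the gas phase. For the climb itself the calculation gives an 8.8 kcal/mol barrier in electronic energy above the complex of the two partners at ωB97M-V/def2-TZVP//B3LYP-D3(BJ)/def2-SVP in the gas phase. On the height of that climb, the blind forecast of 16.0 kcal/mol for the barrier in electronic energy above the complex of the two partners at ωB97M-V/def2-TZVP//B3LYP-D3(BJ)/def2-SVP in the gas phase came out 7.2 kcal/mol too high.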